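This case opens at the reactant end of the path, where the drawing shows two separate molecules: `[CH:6]#[N+:8][NH-:5].Fc1c(F)c(F)c(C[C:1]#[CH:4])c(F)c1F>>Fc1c(F)c(F)c(C[c:1]2[nH:5][n:8][cH:6][cH:4]2)c(F)c1F`. As drawn, from left to right, this step is a 1,3-dipolar cycloaddition of a nitrile imine to an alkyne.

The nitrile imine is a chain of three heavy atoms, C6, N8 and N5. C6 carries one hydrogen and is joined to N8 by a triple bond; N8 bears the formal positive charge; N5 carries one hydrogen and the formal negative charge, and it is singly bonded to N8. The alkyne has its triple bond between C1 and C4. C4 is the terminal carbon and carries one hydrogen, while C1 carries a methylene group, which links it to a benzene ring with five fluorine atoms.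

Comparing the two sides of the arrow, two bonds form, C6-C4 and N5-C1. Each end of the three-atom chain thus finds a partner at one alkyne carbon. A ring of five atoms closes in the drawn product, with C1, N5, N8, C6 and C4 in sequence around it; the methylene group stays on C1, and N5 keeps its hydrogen, so that the fluorinated benzyl group ends up on the carbon next to the nitrogen that bears hydrogen.

The drawing leaves open what the path between these two sides looks like: where its transition state lies, what its barrier is, and how much energy separates the two ends. To follow it, we fix the setting, unless another is named: electronic energy, B3LYP-D3(BJ)/def2-SVP, the gas phase, with a barrier measured from the complex of the two partners. In addition, the bond orders are of Wiberg's kind, in the IAO basis.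

Two pairs of atoms deserve attention along the way, C6 with C4 and N5 with C1. In the calculation, once 2% of the stretch of the path in which the bonds change lies behind, the electronic energy at B3LYP-D3(BJ)/def2-SVP in the gas phase has come to 7.4 kcal/mol above the complex of the two partners; C6-C4 measures 2.57 Å (bond order 0.08), N5-C1 measures 2.63 Å (0.07).

Where does the transition state lie? The transition state comes at 21% of the stretch of the path in which the bonds change.

How far have C6-C4 and N5-C1 come at that point? Early or late is judged here by the bond orders: on average the two forming bonds have come 16% of their way at the transition state (early under 40%, late over 60%), which makes it early; the place on the way, in per cent of the stretch, is a second measure.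

How high does the transition state stand? The calculation assigns it a 10.4 kcal/mol barrier at B3LYP-D3(BJ)/def2-SVP in the gas phase, in electronic energy, above the complex of the two partners. Beside it stands an 11.7 kcal/mol barrier at ωB97M-V/def2-TZVP//B3LYP-D3(BJ)/def2-SVP in the gas phase, in electronic energy, above the complex of the two partners.

Turning again to C6-C4 and N5-C1 along the computed path, we find that once 77% of the stretch of the path in which the bonds change lies behind, the electronic energy at B3LYP-D3(BJ)/def2-SVP in the gas phase has come to 58.1 kcal/mol below the complex of the two partners; C6-C4 measures 1.55 Å (bond order 1.09), N5-C1 measures 1.82 Å (0.90).

At 77% of that stretch the path is not yet at its end: the energy there lies 47.9 kcal/mol above the minimum at the product end of the path. The step has a reaction energy of -106.0 kcal/mol at B3LYP-D3(BJ)/def2-SVP in the gas phase, in electronic energy, between the minima at the two ends of the path.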